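`C[C:4](C)=[CH:8][NH:3][CH:7]=O`

C4-C7 has to be made and N3-C7 has to be broken in `C[C:4](C)=[CH:8][NH:3][CH:7]=O>>[H]/[N:3]=[CH:8]/[C:4](C)(C)[CH:7]=O`. A carbon-carbon bond forms, a carbon-nitrogen bond breaks, a carbon-nitrogen single bond becomes a double bond and a carbon-carbon double bond becomes a single bond: this pattern the step shares with the other members of its class, steps that start from one molecule, all from two public data sets, all recomputed at one level. Membership goes by the changing bonds and by which of them share an atom, not by what else the molecule bears; the largest member has 10 non-hydrogen atoms.

What is the reactant? It is one open-chain molecule of seven non-hydrogen atoms, a formamide whose nitrogen carries an alkenyl group. C7 is the formyl carbon: it bears one hydrogen and a doubly bonded oxygen, and a single bond joins it to N3. N3 bears one hydrogen and stands between C7 and C8. C8 bears one hydrogen and is doubly bonded to C4. C4 carries two methyl groups.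

What happens at C7? N3-C7 breaks and C4-C7 forms, in the same step. The formyl group is bonded to N3 on the left of the arrow and to C4 on the right.

What happens between N3 and C4? N3-C8 rises to a double bond. C4-C8 drops to a single bond.

What do the reacting atoms form at the saddle point? There, C4, C7, N3 and C8 form a ring of four atoms, in that order around it.

What is new in the product? It is an open chain bearing an aldehyde and an imine. C4 now carries four carbon atoms: its two methyl groups, C7 and C8. N3 is the imine nitrogen and keeps one hydrogen.

B3LYP-D3(BJ)/def2-SVP for energies, geometries and harmonic frequencies alike, an ideal gas at 298.15 K and 1 atm; in this class one molecule passes through the saddle point, and barriers count from the minimum at the reactant end of the path. A Gibbs free energy of activation adds to the electronic barrier the changes in zero-point energy, thermal enthalpy and, times minus the temperature, entropy. This step's barrier: 67.3 kcal/mol in electronic energy, 64.9 kcal/mol in free energy; the correction is -2.4 kcal/mol. 194 steps of the class are counted: their median correction is -1.7 kcal/mol, and four of five run from -3.4 kcal/mol to -0.6 kcal/mol; this step's correction lies inside that range. To estimate a further step of this class, take 1.7 kcal/mol off its electronic barrier and expect to be within 1.7 kcal/mol, as for at least four in five counted steps. On this step the rule predicts 65.6 kcal/mol, the calculation finds 64.9 kcal/mol, 0.7 kcal/mol away, inside the margin.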